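Bonds to make and break in `Brc1ccc(C[C:8]#[CH:6])cc1.C[S:5][OH:3]>>C[S@:5](/[CH:6]=[CH:8]/Cc1ccc(Br)cc1)=[O:3]`: C8-H3 and C6-S5 form, O3-H3 breaks. As drawn, from left to right, this step is a syn addition of a sulfenic acid to an alkyne over five centres, giving the vinyl sulfoxide. The alkyne `[CH:6]#[C:8]Cc1ccc(Br)cc1` is a terminal one: C6 carries a hydrogen, and C8 carries a methylene group joined to a benzene ring, with bromine para to that methylene group. In the sulfenic acid `C[S:5][OH:3]`, S5 carries a methyl group and O3, and O3 carries H3. H3 leaves O3 and ends up on C8, the internal alkyne carbon, and S5 bonds to the terminal carbon C6. In the product C8-C6, a triple bond in the alkyne, is drawn double: C6 bears S5 and its hydrogen, C8 bears the former H3 and the methylene group, and S5 and the methylene group are drawn trans across it. S5 now bears the methyl group, C6 and O3; the sulfur-oxygen bond, single in the acid, is drawn double, and S5 is drawn with a defined configuration. Gas phase, electronic energies, barriers from the separated molecules; the geometries come from B3LYP-D3(BJ)/def2-SVP. From B3LYP/def2-SVP to B3LYP-D3(BJ)/def2-SVP this step's barrier goes from 14.9 kcal/mol to 8.7 kcal/mol: by -6.2 kcal/mol. The moves of 338 steps computed alike in its class have the median -6.4 kcal/mol; the middle eight tenths reach from -9.1 kcal/mol to -5.1 kcal/mol: this step lies inside that span. Take what B3LYP/def2-SVP gives for the barrier of a next step computed alike, add the class's median, and the result estimates the B3LYP-D3(BJ)/def2-SVP barrier within an allowance of 2.7 kcal/mol: in eight of ten cases or more a counted step stayed within the allowance. By themselves this step's two barriers differ by 6.2 kcal/mol; the sum comes to 8.5 kcal/mol with the median, 0.2 kcal/mol away: within the allowance. This step is one of the 338 steps counted.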